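A: Start with the bonds, in this reaction: `COC(=O)[C@H]1[C@H](C(F)(F)F)[C@@H:9]2[CH:5]=[N:4][C@@:7]1(C)[N:3]=[N:1]2>>COC(=O)[C@H]1[C@H](C(F)(F)F)[CH:9]=[CH:5][N:4]=[C:7]1C.[N:1]#[N:3]`. C7-N3 and N1-C9 have to break, and no bond has to form between two atoms that are unbonded in the reactant.

B: Then what does the reactant look like around those two bonds? Take it atom by atom.

A: C7 and C9 are bridgeheads, and three bridges of two atoms each join them. One bridge is N3 on C7 and N1 on C9, with a double bond between the two nitrogens. Another is N4 on C7 and C5 on C9, also doubly bonded. The third is the carbon with the ester group on C7 and the carbon with the trifluoromethyl group on C9. C7 also carries a methyl group, and C9 a hydrogen.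

B: With C7-N3 and N1-C9 broken, what is left of the nitrogen bridge?

A: N3 and N1 are then bonded to each other alone. N3-N1 rises to a triple bond, and the pair departs as `N#N`.

B: And C7 and C9, each short of a bond?

A: They make it up through the bridge of C5 and N4. C7-N4 rises to a double bond, C9-C5 rises to a double bond, and C5-N4 drops to a single bond. Every bond that changes lies among the six labelled atoms.

B: Is anything in the ester group or the third bridge touched?

A: Nothing there changes. The ester, trifluoromethyl and methyl groups stay as drawn, and both carbons of the third bridge keep their ring bonds.

B: What remains of the skeleton?

A: One six-membered ring, `COC(=O)[C@@H]1[C:7](C)=[N:4][CH:5]=[CH:9][C@H]1C(F)(F)F`, in which the two double bonds are linked through N4. C7 and C9 are stereocentres in the reactant and are no longer stereocentres in this ring.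

B: How high is the barrier to this step?

A: Each number in a solvent rests on single points at the gas-phase geometries, in electronic energy at B3LYP-D3(BJ)/def2-SVP, and is set against the gas phase; the barrier is counted from the minimum at the reactant end of the path; up to 0.5 kcal/mol counts as about the same. The calculation finds a barrier of 6.4 kcal/mol in the gas phase.

B: In the conductor-like model acetonitrile raises the barrier by 1.7 kcal/mol and toluene raises it by 0.9 kcal/mol. In SMD acetonitrile raises the barrier by 2.1 kcal/mol and toluene raises it by 0.9 kcal/mol.

A: For each solvent the two continuum models, the conductor-like one and SMD, give barriers within 0.5 kcal/mol of each other.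

B: The charges are IAO charges.

A: The labelled atoms are the bridgeheads C7 and C9, the bridge nitrogens N1 and N3, and C5 and N4 of the other bridge; C7-N3 and N1-C9 break, N3-N1 rises to a triple bond, C7-N4 and C9-C5 rise to double bonds, and C5-N4 drops to a single bond. At the transition state the labelled atoms bear about as much charge, signs aside, as at the reactant end of the path. In every 100 steps computed alike whose labelled atoms bear about as much charge, signs aside, at the transition state, acetonitrile in the conductor-like model lowers the barrier in 47, raises it in 18 and leaves it about the same in 35: this step belongs to the 18 with the higher barrier; in SMD acetonitrile raises this step's barrier.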